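`CC[C:4]#[N+:6][CH-:10][C:1]1=[C:8]([CH3:9])CCC1`

An ethyl group sits on the nitrile carbon C4 and a methyl group, C9, sits on the ring carbon C8 in `CC[C:4]#[N+:6][CH-:10][C:1]1=[C:8]([CH3:9])CCC1>>CC/[CH:4]=[N:6]/[CH:10]=[C:1]1/CCC[C:8]1=[CH2:9]`. The step drawn here, read from left to right, is a [1,6] shift of hydrogen from a methyl group, cis to the dipole on the far carbon of the vinyl group, to the nitrile carbon of a C-vinyl nitrile ylide, giving a 2-azatriene. The five-membered ring of the reactant has its double bond between C1 and C8, and three methylene groups link these two atoms around the rest of the ring. C1 carries the side chain, which starts at C10, a carbon with one hydrogen and the formal negative charge. C10 is bonded to N6, the nitrogen with the formal positive charge, and N6 has a triple bond to C4. H9 is one of the three hydrogens on C9. The H9-C9 bond breaks and the H9-C4 bond forms. In the same step, C9-C8 rises to a double bond, C8-C1 drops to a single bond and C1-C10 rises to a double bond. The neutral product has no formal charges: C4 now bears the former H9 beside the ethyl group and has a double bond to nitrogen, and C9 is a methylene end. Counted from the reactant at its lowest located minimum: electronic energies, gas phase, geometries from B3LYP-D3(BJ)/def2-SVP throughout. 19.2 kcal/mol at M06-2X/def2-TZVP, 18.1 kcal/mol at ωB97M-V/def2-TZVP: this step's barrier moves by -1.1 kcal/mol between the two. The median move among 166 steps of its class computed alike is -1.0 kcal/mol; between -1.5 kcal/mol and -0.7 kcal/mol fall eight of ten moves: this step lies inside that span. For a next step of this class computed alike, add the class's median to its barrier at M06-2X/def2-TZVP and allow 0.5 kcal/mol either way for the barrier at ωB97M-V/def2-TZVP: among the steps counted the allowance covered eight of ten or more. This step's own barriers, 19.2 kcal/mol at M06-2X/def2-TZVP and 18.1 kcal/mol at ωB97M-V/def2-TZVP, differ by 1.1 kcal/mol; with the median added the sum reads 18.2 kcal/mol and misses by 0.1 kcal/mol: within the allowance. The 166 steps counted include this step.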